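`O=c1o[cH:5][c:4](C(F)(F)F)[cH:1][cH:7]1.[CH:3]#[CH:6]>>O=C1O[C@@H:5]2[C:4](C(F)(F)F)=[CH:1][C@H:7]1[CH:3]=[CH:6]2`

`O=c1o[cH:5][c:4](C(F)(F)F)[cH:1][cH:7]1.CO[C:6]#[CH:3]>>CO[C:6]1=[CH:3][C@H:7]2C(=O)O[C@@H:5]1[C:4](C(F)(F)F)=[CH:1]2`

One class holds both reactions shown: taken from left to right as drawn, either one is a Diels-Alder reaction of a 2-pyrone with an alkyne.

The hydrogen member and the methoxy member share one left-hand molecule, the pyrone `O=c1[cH:7][cH:1][c:4](C(F)(F)F)[cH:5]o1`, a six-membered ring with one ring oxygen. Around that ring, the ring oxygen is bound to C5 and to the carbonyl carbon, and the sequence C5, C4, C1, C7 leads back to the carbonyl carbon; a trifluoromethyl group stands on C4. The partner on the left-hand side is an alkyne with the triple bond C3-C6: ethyne, `[CH:3]#[CH:6]`, in the hydrogen member and methoxyethyne, `[CH:3]#[C:6]OC`, in the methoxy member. Each right-hand side is one bicyclic molecule, `O=C1O[C@H:5]2[CH:6]=[CH:3][C@@H:7]1[CH:1]=[C:4]2C(F)(F)F` in the hydrogen member and `CO[C:6]1=[CH:3][C@@H:7]2[CH:1]=[C:4](C(F)(F)F)[C@H:5]1OC2=O` in the methoxy member, with C5 and C7 as bridgeheads. Two bonds form, C7-C3 and C5-C6, and no bond breaks. C1-C4 rises to a double bond, while C7-C1 and C4-C5 drop to single bonds. C3-C6, a triple bond on the left-hand side, is a double bond on the right-hand side. The one group that is changed stands on C6: a hydrogen atom in the hydrogen member, a methoxy group in the methoxy member. On each side it sits directly on an atom whose bonds change: on the left-hand side on the alkyne carbon C6, on the right-hand side on C6 as a ring atom, bound to C5 and doubly bound to C3.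

Reaction energies are ranked with their signs, the more negative being the lower, and not ranked at 1.0 kcal/mol or less apart; reactants and products keep the structures optimised at B3LYP-D3(BJ)/def2-SVP, at whichever level their energy is computed; for both members the reaction energy is taken between the separate, relaxed molecules of the two sides, right-hand side less left-hand side; neither the kind of energy nor the medium changes: each number is an electronic reaction energy in the gas phase.

At B3LYP-D3(BJ)/def2-SVP the reaction energy of the hydrogen member is -39.7 kcal/mol and that of the methoxy member -48.4 kcal/mol: the methoxy member is lower in reaction energy by 8.7 kcal/mol.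

At B3LYP-D3(BJ)/def2-TZVP, -33.3 kcal/mol is computed as the reaction energy of the hydrogen member, -41.7 kcal/mol as that of the methoxy member, so that the methoxy member lies 8.4 kcal/mol lower.

On paper, the methoxy member's reaction forwards and the hydrogen member's backwards add up to an exchange, whose energy is the methoxy member's reaction energy less the hydrogen member's.

Between B3LYP-D3(BJ)/def2-SVP and B3LYP-D3(BJ)/def2-TZVP the shifts in reaction energy are +6.4 kcal/mol for the hydrogen member, +6.7 kcal/mol for the methoxy member; the difference between the two changes by 0.3 kcal/mol, from -8.7 kcal/mol to -8.4 kcal/mol.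

From 320 reactions of this class 550 pairs were formed and counted: a pair's difference changes by a median of 0.6 kcal/mol, against 7.0 kcal/mol for a reaction energy alone, both as sizes; in eight pairs out of ten the change is 1.0 kcal/mol or less; 430 pairs can be ranked at B3LYP-D3(BJ)/def2-SVP, and at B3LYP-D3(BJ)/def2-TZVP the ranking is unchanged in 391, reversed in none and lost, as too close, in 39; the pairs counted for the class include this pair.

Looking ahead to the next pair of this class, the difference at B3LYP-D3(BJ)/def2-TZVP can be put equal to the one at B3LYP-D3(BJ)/def2-SVP, a rule that is off by 1.0 kcal/mol or less eight times out of ten; the ranking is kept in 391 of 430 ranked pairs; for a single reaction energy the median shift is 7.0 kcal/mol: at least twice a difference's 0.6 kcal/mol; the counts compare one setting with the other and give no verdict on either level.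

For this pair the rule is off by 0.3 kcal/mol, a miss within the 1.0 kcal/mol that covers eight pairs in ten; the ranking is the same both times: the methoxy member lies lower at B3LYP-D3(BJ)/def2-SVP and at B3LYP-D3(BJ)/def2-TZVP.

How often such an estimate holds was counted on some computed cases of the class; for further cases it may hold less often.

With the geometries unchanged, a better level, ωB97M-V/def2-TZVP, gives reaction energies of -41.0 kcal/mol for the hydrogen member and -50.7 kcal/mol for the methoxy member.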